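Start with the groups at the reacting atoms, read straight off the drawing `[CH:4]#[N+:3][S-:5].COC(=O)[C:1](SC)=[CH2:6]>>COC(=O)[C@@:1]1(SC)[CH:4]=[N:3][S:5][CH2:6]1`: C1 carries a methyl ester and a methylthio group, C6 is a methylene end, C4 carries one hydrogen, and S5 is the bare end of its chain.

The step drawn here, read from left to right, is a 1,3-dipolar cycloaddition of a nitrile sulfide to an alkene.

Now the two partners, one at a time. In `[CH:4]#[N+:3][S-:5]` the atoms run C4, N3, S5 in a chain of three: C4 is triple-bonded to N3, N3 has the formal plus charge and S5 the formal minus charge. Nothing sits on N3 or S5 beyond that chain. In `[CH2:6]=[C:1](SC)C(=O)OC` the double bond joins C1 and C6. The ester carbonyl carbon and the methylthio sulfur are both attached directly to C1, which has no hydrogen, while C6 has two hydrogens. Both substituents therefore stand on one alkene carbon.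

Two bonds form: C4-C1 and S5-C6. The drawn pairing takes the carbon end of the chain to the substituted alkene carbon and the sulfur end to the methylene end. In the same step C4-N3 goes from triple as drawn to double as drawn, and C1-C6 drops to a single bond.

What is new in the product `COC(=O)[C@@:1]1(SC)[CH:4]=[N:3][S:5][CH2:6]1` is a five-membered ring of C1, C4, N3, S5 and C6, closed through those two new bonds, and the formal charges are gone. C1 now bears the ester and the methylthio group as a drawn stereocentre, C4 keeps its hydrogen, and S5 is neutral.

On geometries from B3LYP-D3(BJ)/def2-SVP throughout: electronic energies in the gas phase, with barriers from the complex of the two partners. From the separated molecules this step's barrier at B3LYP-D3(BJ)/def2-SVP reads 1.2 kcal/mol; they first bind to a complex 7.5 kcal/mol below them, and from that complex the barriers here are counted. The depth of the complex is no sharp number here: in a double-zeta basis close partners borrow each other's basis functions, and that lowers both the complex and the transition state by a few kcal/mol against the separated molecules.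

The barrier of this step: 8.7 kcal/mol at B3LYP-D3(BJ)/def2-SVP; 9.2 kcal/mol at B3LYP-D3(BJ)/def2-TZVP; the move, +0.5 kcal/mol. Over 667 steps of the class, computed alike, that change has a median of +0.7 kcal/mol; its middle eight tenths run from +0.1 kcal/mol to +1.1 kcal/mol: this step lies inside that span. Add the class's median to a barrier at B3LYP-D3(BJ)/def2-SVP: in eight of ten or more of these steps the sum lay within 0.6 kcal/mol of the barrier at B3LYP-D3(BJ)/def2-TZVP; on a next step of the class allow for as much. This step's own sum, 9.4 kcal/mol, misses its barrier at B3LYP-D3(BJ)/def2-TZVP by 0.2 kcal/mol: within the allowance; with nothing added the two barriers lie 0.5 kcal/mol apart; this step is itself among the 667 steps counted.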